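`CC[C:7]1=[CH:6][CH:5]=[CH:4]C1.C[N:2]=[O:9]`

Six atoms carry every change of bonding in this step: C7, C6, C5 and C4 of the diene `CCC1=CC=CC1`, and N2 and O9 of its partner `CN=O`. At the saddle point these reacting atoms form a ring of six, and the approach is exo. Written with labels, the step is `CC[C:7]1=[CH:6][CH:5]=[CH:4]C1.C[N:2]=[O:9]>>CC[C@@:7]12C[C@@H:4]([CH:5]=[CH:6]1)[O:9][N:2]2C`. C7 bears the ethyl group, C4 a hydrogen, and N2 a methyl group. Two bonds form. C7-N2 closes at the substituted end of the diene and C4-O9 closes at the other end. C6-C5 rises to a double bond, while C7-C6, C5-C4 and N2-O9 each drop to a single bond. The product `CC[C@:7]12[CH:6]=[CH:5][C@H:4](C1)[O:9][N:2]2C` is bicyclic, with the methylene group of the former diene ring as a bridge between C7 and C4.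

The saddle point and the minima on both sides were optimised at B3LYP-D3(BJ)/def2-SVP; the other two levels are single points on those structures. The case raises two plain questions. How high is the barrier at the level of the geometries? What does each of the other levels give for it, and for the reaction energy?

On conventions: the level is B3LYP-D3(BJ)/def2-SVP in the gas phase and the energies are given in electronic energy, unless something else is named; a barrier is counted from the separated molecules. For the climb to the saddle point, the barrier in electronic energy above the separated molecules in the gas phase, always with the saddle point and the minima on both sides as optimised at B3LYP-D3(BJ)/def2-SVP, comes to 13.1 kcal/mol at B3LYP-D3(BJ)/def2-SVP, 11.6 kcal/mol at PBE0-D3(BJ)/def2-SVP and 15.2 kcal/mol at PBE0-D3(BJ)/def2-TZVP.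

The reaction energies are treated apart. The level of the geometries yields a -19.1 kcal/mol reaction energy in electronic energy between the separate, relaxed molecules of the two sides at B3LYP-D3(BJ)/def2-SVP in the gas phase. With the other functional in the same basis set the result is a -26.0 kcal/mol reaction energy in electronic energy between the separate, relaxed molecules of the two sides at PBE0-D3(BJ)/def2-SVP//B3LYP-D3(BJ)/def2-SVP in the gas phase. The third level returns a -20.7 kcal/mol reaction energy in electronic energy between the separate, relaxed molecules of the two sides at PBE0-D3(BJ)/def2-TZVP//B3LYP-D3(BJ)/def2-SVP in the gas phase.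

There remain the shifts of the barrier against the level of the geometries, taken in the same order. As computed, in electronic energy in the gas phase, the change from B3LYP-D3(BJ)/def2-SVP to PBE0-D3(BJ)/def2-SVP//B3LYP-D3(BJ)/def2-SVP lowers the barrier, counted from the separated molecules, by 1.6 kcal/mol. For the remaining level, in electronic energy in the gas phase, the change from B3LYP-D3(BJ)/def2-SVP to PBE0-D3(BJ)/def2-TZVP//B3LYP-D3(BJ)/def2-SVP raises the barrier, counted from the separated molecules, by 2.1 kcal/mol.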